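Two new bonds have to be made in `O=C[C:9]([CH:8]=[CH2:2])=[CH2:6].Fc1ccc(C[CH:5]=[O:1])cc1>>O=C[C:9]1=[CH:8][CH2:2][O:1][C@H:5](Cc2ccc(F)cc2)[CH2:6]1`: C6-C5 and C2-O1. In the same step C5-O1 drops to a single bond, C6-C9 drops to a single bond and C8-C2 drops to a single bond, while C9-C8 rises to a double bond. Reading the drawing the way I read any planned ring closure, `[CH2:2]=[CH:8][C:9](=[CH2:6])C=O` brings two methylene ends, C2 and C6, and carries its aldehyde group on C9. The partner, `[O:1]=[CH:5]Cc1ccc(F)cc1`, brings C5 and O1 as its own aldehyde group, with the fluorinated benzyl group standing on C5. Closing both new bonds gives a six-membered ring that holds O1, keeps the aldehyde group on C9 and carries the benzyl group on C5.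

As drawn, from left to right, this step is a hetero-Diels-Alder reaction of a diene with a heterodienophile.

The saddle point and the minima on both sides were optimised at B3LYP-D3(BJ)/def2-SVP. At the saddle point the reacting atoms form a ring of six atoms, and the shape is exo. Three other levels enter as single points on those same structures. Before I put a barrier into a plan, I want to ask some plain questions. How high is it on the reference level? How far does that number differ from one level to another? And what happens to the energy of the whole step?

As the working convention, the level is B3LYP-D3(BJ)/def2-SVP in the gas phase, the energies are given in electronic energy and a barrier is counted from the separated molecules, unless something else is named.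

Take the shifts one at a time. For the first of the single-point levels, with B3LYP-D3(BJ)/def2-SVP as the reference, B3LYP/6-31G(d)//B3LYP-D3(BJ)/def2-SVP gives a barrier, counted from the separated molecules, that is 8.5 kcal/mol higher, in electronic energy in the gas phase. For the second, with B3LYP-D3(BJ)/def2-SVP as the reference, M06-2X/6-311+G(d,p)//B3LYP-D3(BJ)/def2-SVP gives a barrier, counted from the separated molecules, that is 5.0 kcal/mol higher, in electronic energy in the gas phase. For the third, with B3LYP-D3(BJ)/def2-SVP as the reference, ωB97X-D/def2-TZVP//B3LYP-D3(BJ)/def2-SVP gives a barrier, counted from the separated molecules, that is 7.3 kcal/mol higher, in electronic energy in the gas phase.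

Now the barriers themselves, starting from the structures' own level. This step faces a 17.1 kcal/mol barrier above the separated molecules, in electronic energy at B3LYP-D3(BJ)/def2-SVP in the gas phase. A chemist reading the first single-point result meets a 25.6 kcal/mol barrier above the separated molecules, in electronic energy at B3LYP/6-31G(d)//B3LYP-D3(BJ)/def2-SVP in the gas phase. The second single-point result is a 22.1 kcal/mol barrier above the separated molecules, in electronic energy at M06-2X/6-311+G(d,p)//B3LYP-D3(BJ)/def2-SVP in the gas phase. The third is a 24.4 kcal/mol barrier above the separated molecules, in electronic energy at ωB97X-D/def2-TZVP//B3LYP-D3(BJ)/def2-SVP in the gas phase.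

That leaves the two ends of the path, the ring product against the aldehyde and its partner. On the reference structures the calculation has a -32.7 kcal/mol reaction energy between the separate, relaxed molecules of the two sides, in electronic energy at B3LYP-D3(BJ)/def2-SVP in the gas phase. The first single-point result here is a -25.4 kcal/mol reaction energy between the separate, relaxed molecules of the two sides, in electronic energy at B3LYP/6-31G(d)//B3LYP-D3(BJ)/def2-SVP in the gas phase. The second is a -33.6 kcal/mol reaction energy between the separate, relaxed molecules of the two sides, in electronic energy at M06-2X/6-311+G(d,p)//B3LYP-D3(BJ)/def2-SVP in the gas phase. The third is a -31.8 kcal/mol reaction energy between the separate, relaxed molecules of the two sides, in electronic energy at ωB97X-D/def2-TZVP//B3LYP-D3(BJ)/def2-SVP in the gas phase.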